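`COC[N:1]=[N+:5]=[N-:9].CO[C:2](C)=[CH2:3]`

You have two bonds to make in this reaction, N1-C2 and N9-C3, and you can read both straight off the drawing: `COC[N:1]=[N+:5]=[N-:9].CO[C:2](C)=[CH2:3]>>COC[N:1]1[N:5]=[N:9][CH2:3][C@:2]1(C)OC`. Nothing is drawn as breaking outright, yet C2-C3 drops to a single bond and N1-N5 drops to a single bond. Now go through the atoms one by one. On the left stands the azide `COC[N:1]=[N+:5]=[N-:9]`. N1 carries the methoxymethyl group, N5 in the middle holds the formal positive charge, and N9 at the terminus holds the formal negative one. Its partner is the alkene `[CH2:3]=[C:2](C)OC`. C2 carries a methyl group and a methoxy group, while C3 is a plain methylene end. Now match the ends: N1 goes to C2 and N9 goes to C3, so both ends of the N1, N5, N9 chain are used and the substituted alkene carbon ends up bonded to N1. The product is `COC[N:1]1[N:5]=[N:9][CH2:3][C@:2]1(C)OC`. Walk round its ring and you pass N1, N5, N9, C3 and C2, five atoms in all, with a double bond drawn between N5 and N9. C2 now has four different neighbours: N1, C3, the methyl carbon and the methoxy oxygen.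

As drawn, from left to right, this step is a 1,3-dipolar cycloaddition of an azide to an alkene.

The two bonds to watch are N1-C2 and N9-C3. For the walk along the path, energies are given in electronic energy at B3LYP-D3(BJ)/def2-SVP in the gas phase and a barrier is counted from the complex of the two partners, unless something else is named. Likewise, by bond order is meant the Wiberg bond order in the IAO basis.

Put your eye on the pairs N1 with C2 and N9 with C3. 24% into the stretch of the path in which the bonds change, the electronic energy at B3LYP-D3(BJ)/def2-SVP in the gas phase stands at 19.0 kcal/mol above the complex of the two partners; N1-C2 is 2.42 Å long (bond order 0.13), N9-C3 is 2.22 Å long (0.24). Where does the transition state lie? 38% of the stretch of the path in which the bonds change lies before the transition state. The calculation puts the climb to it at a barrier of 20.9 kcal/mol at B3LYP-D3(BJ)/def2-SVP in the gas phase, in electronic energy, above the complex of the two partners. Beside it stands a barrier of 25.5 kcal/mol at ωB97M-V/def2-TZVP//B3LYP-D3(BJ)/def2-SVP in the gas phase, in electronic energy, above the complex of the two partners.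

How far have the two forming bonds come at that point? At the transition state the two forming bonds stand, on average, at 35% of their change in bond order; under 40% counts as early and over 60% as late, so it is early; the per cent of the stretch measures something else, the place on the way. Do N1-C2 and N9-C3 change together or one after the other? Along the path N1-C2 lags behind N9-C3. Take each bond in turn: N9-C3 reaches half of its change at 42% of the stretch of the path in which the bonds change, and N1-C2 reaches half of its change at 64% of that stretch. The path runs in one stage.

Look once more at N1-C2 and N9-C3. 99% into the stretch of the path in which the bonds change, the electronic energy at B3LYP-D3(BJ)/def2-SVP in the gas phase stands at 9.9 kcal/mol below the complex of the two partners; N1-C2 is 1.62 Å long (bond order 0.85), N9-C3 is 1.48 Å long (1.00). From the point at 99% of that stretch the energy has 11.0 kcal/mol yet to fall to the minimum at the product end of the path. The calculation gives a reaction energy of -20.9 kcal/mol at B3LYP-D3(BJ)/def2-SVP in the gas phase, in electronic energy, between the minima at the two ends of the path.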